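`Clc1cccc(-c2ccc[n:7]c2)c1.C[C:3](=[O:4])[O:6][OH:5]`

On the left-hand side, the nitrogen N7 in `Clc1cccc(-c2ccc[n:7]c2)c1` is a ring atom of a pyridine and bears neither a hydrogen nor a substituent, while a chlorophenyl group sits on the ring carbon separated from N7 by one ring carbon, with chlorine meta to the bond between the two rings; in `C[C:3](=[O:4])[O:6][OH:5]`, peracetic acid, the peroxide link O5-O6 stands between the carbonyl carbon C3 and the hydrogen H5. The right-hand side holds `Clc1cccc(-c2ccc[n+:7]([O-:5])c2)c1`, the N-oxide of that pyridine, and `C[C:3]([OH:4])=[O:6]`, acetic acid. The step drawn here, read from left to right, is an oxidation of a pyridine at nitrogen to its N-oxide by a peracid. Two bonds are new on the product side. N7-O5 forms, so the terminal peroxide oxygen O5 is bonded to the ring nitrogen, and H5-O4 forms, so the hydrogen sits on the oxygen that is the carbonyl oxygen of the peracid. Two bonds are gone. O5-H5 breaks, which takes the hydrogen from O5, and O5-O6 breaks, which severs the peroxide link. At C3, C3-O4 drops to a single bond and O6-C3 rises to a double bond, so O6, a peroxide oxygen on the left, is the carbonyl oxygen of acetic acid on the right. O5 is the one atom that passes from one molecule to the other. The N-oxide carries a formal positive charge on N7 and a formal negative charge on O5. In this class two molecules become two others; both reaction energies are differences between the separate, relaxed molecules of the two sides, product side less reactant side; energies, geometries and harmonic frequencies alike come from B3LYP-D3(BJ)/def2-SVP, gas phase; 298.15 K, every species an ideal gas at 1 atm. The electronic reaction energy of this step, -25.5 kcal/mol, becomes -24.6 kcal/mol in free energy: the correction amounts to +0.9 kcal/mol. By itself the entropy term is +0.4 kcal/mol: no molecule is gained or lost, so little free motion is traded for vibration or back; the remaining +0.5 kcal/mol of the correction comes from zero-point energy and thermal enthalpy. Taking every class together, over 2,071 computed steps in which two molecules become two others, none larger than 23 non-hydrogen atoms, the corrections centre on a median of +1.9 kcal/mol, with four in five between +0.1 kcal/mol and +3.7 kcal/mol; for a similar step of a class not counted here: add 1.9 kcal/mol to its electronic reaction energy; margin 1.8 kcal/mol. A step run backwards has the opposite correction, though, so that estimate holds only for steps like those counted. Narrowed to this class (58 counted steps) the median correction is +1.0 kcal/mol and four in five fall between +0.8 kcal/mol and +1.7 kcal/mol; the step told here stands inside that range. The finer rule puts the reaction energy in free energy of a further step of the class at its electronic reaction energy plus 1.0 kcal/mol, margin 0.7 kcal/mol (how far that range reaches from its median); a margin here is on the correction alone, not on the reaction energy's own accuracy. On this step, by the count of molecules alone, -25.5 kcal/mol plus 1.9 kcal/mol gives -23.6 kcal/mol, 1.0 kcal/mol from the computed -24.6 kcal/mol: inside the count's margin of 1.8 kcal/mol. The class's rule yields -25.5 kcal/mol plus 1.0 kcal/mol, that is -24.5 kcal/mol, and leaves 0.1 kcal/mol to the computed -24.6 kcal/mol: inside the class's margin of 0.7 kcal/mol; here the class's rule comes nearer.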